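`C1COC([C@H:1]2[CH:3]=[CH:8][S:6]2)O1`

A cyclic acetal sits on C1, the one saturated carbon of the sulfur ring, in the reaction as drawn: `C1COC([C@H:1]2[CH:3]=[CH:8][S:6]2)O1>>C1COC(/[CH:1]=[CH:3]/[CH:8]=[S:6])O1`. As drawn, from left to right, this step is a four-electron ring opening of a 2H-thiete. The molecule on the left is built from two rings joined by a single bond: a four-membered ring with one sulfur and one carbon-carbon double bond, and a five-membered acetal ring with two oxygens. The acetal is the sole substituent on the sulfur ring: C3 and C8 carry one hydrogen each, S6 carries nothing, and C1, with its one hydrogen, is a stereocentre as drawn. The molecule on the right is an open chain, a thioaldehyde with S6 at one end of the chain and the acetal on C1 at the other. S6-C1 breaks, and no pair of atoms becomes newly joined. C3-C1 rises to a double bond, C8-C3 drops to a single bond, and S6-C8 rises to a double bond. C1 is a stereocentre no longer, and the acetal and C8 are drawn trans across C3-C1. Both reaction energies are differences between the reactant and the product, each at its lowest located minimum, product side less reactant side; throughout this class one molecule becomes another; the geometries, the harmonic frequencies and the energies all come from one level, B3LYP-D3(BJ)/def2-SVP in the gas phase; free energies are for ideal gases at 298.15 K, each species at 1 atm. The electronic reaction energy of this step, -8.1 kcal/mol, becomes -9.4 kcal/mol in free energy: the correction amounts to -1.3 kcal/mol. The entropy term alone comes to -1.6 kcal/mol: as many molecules leave as entered, and what changes is mostly vibration; beside the entropy term stands +0.3 kcal/mol of zero-point energy and thermal enthalpy. Taking every class together, over 14,077 computed steps in which one molecule becomes another, none larger than 26 non-hydrogen atoms, 0.0 kcal/mol is the median correction, and from -1.7 kcal/mol to +2.8 kcal/mol lie four in five; without a class to go by, the estimate is the electronic reaction energy itself, give or take 2.8 kcal/mol. -0.9 kcal/mol is the median correction of 52 counted steps of this one class; four in five of them lie from -1.5 kcal/mol to -0.2 kcal/mol; this step's own correction lies inside that range. On a further step of the class the estimate of the reaction energy in free energy is its electronic reaction energy less 0.9 kcal/mol, give or take 0.7 kcal/mol (how far that range reaches from its median); a margin here is on the correction alone, not on the reaction energy's own accuracy. On this step the coarser rule adds nothing: -8.1 kcal/mol against -9.4 kcal/mol computed, 1.3 kcal/mol apart, inside the coarser rule's margin of 2.8 kcal/mol. The class's rule, worked likewise: -8.1 kcal/mol less 0.9 kcal/mol gives -9.0 kcal/mol, 0.4 kcal/mol from the computed -9.4 kcal/mol, inside the class's margin of 0.7 kcal/mol; of the two the class's rule lands nearer.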